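Look at what has to be built in `O=[C:7]=[C:3](F)F.FC(F)[C:8]#[CH:5]>>O=[C:7]1[C:3](F)(F)[C:8](C(F)F)=[CH:5]1`. Two bonds form, C3-C8 and C7-C5. C3-C7, the double bond of the ketene, drops to a single bond. C5-C8, drawn triple in the alkyne, stands double in the ring.

Now take the partners atom by atom. In `O=[C:7]=[C:3](F)F`, C7 carries the oxygen and C3 carries both fluorines. In `FC(F)[C:8]#[CH:5]`, C5 carries the hydrogen and C8 carries the difluoromethyl group. The ketene brings C7 and C3, and the alkyne brings C5 and C8. Every atom of both partners stays on board, and nothing leaves.

The product `O=[C:7]1[CH:5]=[C:8](C(F)F)[C:3]1(F)F` has a four-membered ring. Round that ring run C7, C3, C8 and C5. You can read two neighbours straight off the drawing: C8, with its difluoromethyl group, is bonded to C3, with its two fluorines, and C5, with its hydrogen, is bonded to C7, with its oxygen.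

As drawn, from left to right, this step is a [2+2] cycloaddition of a ketene with an alkyne to a cyclobutenone.

You need a convention for the numbers. Here the level is B3LYP-D3(BJ)/def2-SVP in the gas phase, energies are told in electronic energy and a barrier is measured from the complex of the two partners, save where something else is named. Also, bond orders are Wiberg bond orders in the IAO basis and charges are IAO charges.

Keep your eye on C3-C8 and C7-C5. The point at 1% of the stretch of the path in which the bonds change has an electronic energy at B3LYP-D3(BJ)/def2-SVP in the gas phase of 7.2 kcal/mol above the complex of the two partners, with 2.91 Å for C3-C8 (bond order 0.02), 2.41 Å for C7-C5 (0.09).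

Where does the transition state lie? The transition state comes at 18% of the stretch of the path in which the bonds change.

How high is the barrier? The calculation gives an 11.6 kcal/mol barrier in electronic energy above the complex of the two partners at B3LYP-D3(BJ)/def2-SVP in the gas phase. Beside it stands a 15.0 kcal/mol barrier in electronic energy above the complex of the two partners at ωB97M-V/def2-TZVP//B3LYP-D3(BJ)/def2-SVP in the gas phase.

How far have the forming bonds come at that saddle point? At the transition state the two forming bonds stand, on average, at 23% of their change in bond order; under 40% counts as early and over 60% as late, so it is early; the per cent of the stretch measures something else, the place on the way.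

Do the two new bonds change together, or one after the other? Along the path C7-C5 changes before C3-C8. The path runs in two stages through a single transition state, with no minimum between them.

And at what place on the path does each bond reach the middle of its change? C7-C5 is half changed at 22% of the stretch of the path in which the bonds change, and C3-C8 is half changed at 61% of that stretch.

Now turn again to C3-C8 and C7-C5. The point at 74% of the stretch of the path in which the bonds change has an electronic energy at B3LYP-D3(BJ)/def2-SVP in the gas phase of 12.8 kcal/mol below the complex of the two partners, with 2.06 Å for C3-C8 (bond order 0.63), 1.52 Å for C7-C5 (0.93). The path goes on beyond the point at 74% of that stretch: the energy there is still 55.6 kcal/mol above the minimum at the product end of the path. The step as a whole has a reaction energy that comes to -68.4 kcal/mol in electronic energy between the minima at the two ends of the path at B3LYP-D3(BJ)/def2-SVP in the gas phase.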